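`C=CC[N+:6](=[CH2:1])[O-:3].COC[C:2]#[CH:8]>>C=CC[N:6]1[CH2:1][CH:8]=[C:2](COC)[O:3]1`

`C=CC[N+:6](=[CH2:1])[O-:3].C[C:2]#[CH:8]>>C=CC[N:6]1[CH2:1][CH:8]=[C:2](C)[O:3]1`

The pair shown is made of two reactions of a single class: from left to right as drawn, a 1,3-dipolar cycloaddition of a nitrone to an alkyne each time.

One group is swapped between these two drawings: the methoxymethyl member has a methoxymethyl group on C2 of the alkyne, and the methyl member has a methyl group there. On the left-hand side of each reaction stand two molecules. One is the nitrone, the same in both members: N6 carries the positive charge, an allyl group and a double bond to the methylene carbon C1, and O3 carries the negative charge. The other is a terminal alkyne, with hydrogen on C8 and the varied group on C2. On the right-hand side stands one neutral molecule, a five-membered ring of N6, C1, C8, C2 and O3. Two new bonds close it: C1-C8 forms and O3-C2 forms. C1-N6 drops to a single bond. C8-C2, a triple bond on the left, is a double bond on the right. The formal charges on N6 and O3 are gone. The varied group sits directly on C2 on both sides, so it stands on an atom whose bonds change. On the right, that makes it a substituent on the ring carbon bonded to O3. In the methoxymethyl member the ether oxygen is joined to C2 through one methylene carbon.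

Both reaction energies are defined alike: the difference between the separate, relaxed molecules of the two sides, with the left-hand side subtracted; a difference of 1.0 kcal/mol or less is too close to call; above that, the lower reaction energy is the more negative or less positive one; the reaction energies compared come from the single level B3LYP-D3(BJ)/def2-SVP, for the gas phase; structures are not part of the comparison: reactants and products are those of B3LYP-D3(BJ)/def2-SVP, and so are the harmonic frequencies; each free energy is that of ideal gases at 1 atm and 298.15 K; a product that is one molecule has less free motion than the two reactants had, and only the free energy counts that loss of entropy.

The methoxymethyl member's reaction energy in electronic energy amounts to -53.0 kcal/mol, the methyl member's to -51.6 kcal/mol, so that the methoxymethyl member lies 1.4 kcal/mol lower.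

The methoxymethyl member has a reaction energy of -35.8 kcal/mol in free energy, the methyl member one of -35.2 kcal/mol: too close to call, the difference being 0.6 kcal/mol.

Run the methyl member's reaction forwards and the methoxymethyl member's backwards, on paper: the energy of that exchange is the methyl member's reaction energy less the methoxymethyl member's.

The shifts from electronic energy to free energy are +17.2 kcal/mol (the methoxymethyl member) and +16.4 kcal/mol (the methyl member); that takes the difference from +1.4 kcal/mol to +0.6 kcal/mol: a change of 0.8 kcal/mol.

From 305 reactions of this class 299 pairs were formed and counted: by size, reaction energies shift by 16.8 kcal/mol in the median and differences change by 0.5 kcal/mol; eight in ten differences change by no more than 1.1 kcal/mol; for the 191 pairs that can be ranked in electronic energy, the ranking in free energy is the same in 175, reversed in none and too close to call in 16; that count includes this pair.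

For one more pair from the class, the difference in free energy can be put equal to the one in electronic energy, a rule that is off by 1.1 kcal/mol or less eight times out of ten; the ranking is kept in 175 of 191 ranked pairs; the 0.5 kcal/mol of a difference compares with 16.8 kcal/mol for a reaction energy on its own: at least double; the 1.1 kcal/mol reflects how the differences scatter, not how accurate the harmonic treatment is.

In this pair the difference changes by 0.8 kcal/mol, within the rule's 1.1 kcal/mol; in electronic energy the lower reaction energy belongs to the methoxymethyl member; in free energy the call is too close.

How often such an estimate holds was counted on some computed cases of the class; for further cases it may hold less often.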